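`C1C[N+:2]([O-:9])=[CH:1]C1.CC(C)[C:6]#[C:8]C>>CC(C)[C:6]1=[C:8](C)[O:9][N:2]2CCC[C@H:1]21`

`C1C[N+:2]([O-:9])=[CH:1]C1.CCC[C:6]#[C:8]C>>CCC[C:6]1=[C:8](C)[O:9][N:2]2CCC[C@H:1]21`

The two reactions shown share their class: either one, taken from left to right as drawn, is a 1,3-dipolar cycloaddition of a nitrone to an alkyne.

Both reactions have one nitrone on the left-hand side: a five-membered ring with C1 double-bonded to N2 and with O9 on N2, where N2 carries the plus charge and O9 the minus charge. Beside it stands an alkyne with the triple bond C6-C8 and a methyl group on C8. The right-hand side of each reaction is a single molecule, two five-membered rings sharing the C1-N2 bond. The new ring runs C1, N2, O9, C8, C6. Two bonds are new on that side, C1-C6 and O9-C8, in the isopropyl member and the propyl member alike. C1-N2 drops to a single bond, C6-C8 drops to a double bond, and the two formal charges are gone. The one group that changes sits on C6: an isopropyl group in the isopropyl member, joined through its branching carbon, and a propyl group in the propyl member, joined through a methylene end of its chain. On the left-hand side that group sits on an alkyne carbon. On the right-hand side it sits on the ring carbon C6, directly on an atom whose bonds change, and C6 has C1 and C8 as its neighbours in the new ring.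

Both reaction energies are defined alike: the difference between the separate, relaxed molecules of the two sides, with the left-hand side subtracted; what is compared throughout is the electronic reaction energy in the gas phase; which member has the lower, that is the more negative, reaction energy is said only for differences above 1.0 kcal/mol; the same structures, those optimised at B3LYP-D3(BJ)/def2-SVP, are used at both levels.

The reaction energies at B3LYP-D3(BJ)/def2-SVP are -46.7 kcal/mol (the isopropyl member) and -48.2 kcal/mol (the propyl member); the difference comes to 1.5 kcal/mol, and the lower value belongs to the propyl member.

At B3LYP-D3(BJ)/def2-TZVP the reaction energy of the isopropyl member is -39.0 kcal/mol and that of the propyl member -40.8 kcal/mol; the difference comes to 1.8 kcal/mol, and the lower value belongs to the propyl member.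

The propyl member's reaction energy less the isopropyl member's equals the energy of an exchange on paper, in which the propyl member's reaction runs forwards and the isopropyl member's backwards.

Putting B3LYP-D3(BJ)/def2-TZVP in place of B3LYP-D3(BJ)/def2-SVP shifts the isopropyl member's reaction energy by +7.7 kcal/mol and the propyl member's by +7.4 kcal/mol: the difference goes from -1.5 kcal/mol to -1.8 kcal/mol, a change of 0.3 kcal/mol.

The count for this class covers 482 pairs built from 461 reactions: by size, reaction energies shift by 7.5 kcal/mol in the median and differences change by 0.6 kcal/mol; eight in ten differences change by no more than 1.1 kcal/mol; a lower member can be named at B3LYP-D3(BJ)/def2-SVP in 315 pairs: at B3LYP-D3(BJ)/def2-TZVP the same member is lower in 285, the other in none, and the call is too close in 30; the pairs counted for the class include this pair.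

On a further pair from this class, the difference at B3LYP-D3(BJ)/def2-SVP serves as the estimate at B3LYP-D3(BJ)/def2-TZVP, to within 1.1 kcal/mol eight times out of ten; in 285 of the 315 ranked pairs the lower member stays the same; a difference changes by 0.6 kcal/mol in the median, a reaction energy on its own shifts by 7.5 kcal/mol: at least twice as much; agreement between the two settings is counted; the accuracy of either level is a separate matter.

For this pair the rule is off by 0.3 kcal/mol, a miss within the 1.1 kcal/mol that covers eight pairs in ten; at B3LYP-D3(BJ)/def2-SVP as at B3LYP-D3(BJ)/def2-TZVP, the lower reaction energy belongs to the propyl member.

How often such an estimate holds was counted on some computed cases of the class; for further cases it may hold less often.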